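The nitrone `C/[N+:9]([O-:3])=[CH:4]/c1cccc(C(F)(F)F)c1` has a methyl group and the oxygen O3 on N9, and N9 is doubly bonded to C4. C4 carries one hydrogen and an aryl ring, and that ring bears a trifluoromethyl group at its meta position. The alkyne `CS[C:7]#[CH:8]` is terminal: C8 carries a hydrogen, and C7 carries a methylthio group, with the sulfur directly on the triple bond. The nitrone offers C4 and O3 as its two reacting ends, and the alkyne offers C7 and C8.

Two pairings of these ends are possible, and each closes a ring of five atoms. On the substituted carbon at carbon path, `C/[N+:9]([O-:3])=[CH:4]/c1cccc(C(F)(F)F)c1.CS[C:7]#[CH:8]>>CS[C:7]1=[CH:8][O:3][N:9](C)[C@@H:4]1c1cccc(C(F)(F)F)c1`, the bonds C4-C7 and O3-C8 form. Its product `CS[C:7]1=[CH:8][O:3][N:9](C)[C@@H:4]1c1cccc(C(F)(F)F)c1` has the sulfur-bearing C7 bonded to C4. On the substituted carbon at oxygen path, `C/[N+:9]([O-:3])=[CH:4]/c1cccc(C(F)(F)F)c1.CS[C:7]#[CH:8]>>CS[C:7]1=[CH:8][C@H:4](c2cccc(C(F)(F)F)c2)[N:9](C)[O:3]1`, the bonds C4-C8 and O3-C7 form. Its product `CS[C:7]1=[CH:8][C@H:4](c2cccc(C(F)(F)F)c2)[N:9](C)[O:3]1` has the sulfur-bearing C7 bonded to O3. In both products C4-N9 drops to a single bond, C7-C8 drops from a triple to a double bond, and the aryl ring stays on C4.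

From the structures alone, a forecast can be built on the two alkyne carbons. The forecaster reasoned that the methylthio group would donate its lone pair into the triple bond. It reasoned that C8 would then be the nucleophilic end of the alkyne and that C7 would carry relative positive character. The forecaster thought that C4 would be the electrophilic end of the nitrone and that the trifluoromethyl group would make it more so. It thought that O3 would be the nucleophilic end. The forecaster argued that polar matching should pair C8 with C4 and O3 with C7. The forecaster judged that the opposite pairing would be mismatched. The forecaster argued that the methylthio group would be unwelcome beside the aryl ring on C4 and that the small oxygen would be a better neighbour. The forecaster expected that the substituted carbon at oxygen path would have the lower barrier, and it guessed a figure for the gap.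

In what follows, energies are given in electronic energy at ωB97M-V/def2-TZVP//B3LYP-D3(BJ)/def2-SVP in the gas phase and a barrier is counted from the separated molecules, unless something else is named. The blind forecast that the substituted carbon at oxygen path would have the lower barrier does not hold: the barrier in electronic energy above the separated molecules at ωB97M-V/def2-TZVP//B3LYP-D3(BJ)/def2-SVP in the gas phase on the substituted carbon at carbon path, 12.2 kcal/mol, is lower than that on the substituted carbon at oxygen path, 13.3 kcal/mol. As to the size of the gap, the blind forecast of 4.0 kcal/mol for the gap by which the substituted carbon at oxygen path would lie below the other, both barriers taken in electronic energy above the separated molecules at ωB97M-V/def2-TZVP//B3LYP-D3(BJ)/def2-SVP in the gas phase, came out 5.1 kcal/mol too large.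

The next question concerns the saddle points themselves: how long are the two forming bonds in each? The reacting atoms form a ring of five atoms at the transition state on both paths. The optimised structure shows C4-C7 at 2.28 Å and O3-C8 at 1.98 Å at the transition state of the substituted carbon at carbon path. The rival pairing of the ends shows C4-C8 at 2.13 Å and O3-C7 at 2.15 Å at the transition state of the substituted carbon at oxygen path.

For how far each bond has come, bond orders are Wiberg bond orders in the IAO basis, at B3LYP-D3(BJ)/def2-SVP. In the calculation, C4-C7 has made 30% of its change in bond order at the transition state of the substituted carbon at carbon path, and O3-C8 has made 36% of its change in bond order. Bond by bond, C4-C8 has made 37% of its change in bond order at the transition state of the substituted carbon at oxygen path, and O3-C7 has made 28% of its change in bond order. For the position along the reaction coordinate, the transition state is early in both paths.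

Setting the two saddle points side by side, the barrier in electronic energy above the separated molecules at ωB97M-V/def2-TZVP//B3LYP-D3(BJ)/def2-SVP in the gas phase of the substituted carbon at oxygen path lies 1.1 kcal/mol above that of the substituted carbon at carbon path. The substituted carbon at carbon path is favoured over the substituted carbon at oxygen path, of the paths computed.

Now the far side of each path, where both rings hold the same atoms and C7 and C8 have exchanged their places. The reaction energy in electronic energy between the separate, relaxed molecules of the two sides at ωB97M-V/def2-TZVP//B3LYP-D3(BJ)/def2-SVP in the gas phase on the substituted carbon at carbon path, -48.3 kcal/mol, and that on the substituted carbon at oxygen path, -47.8 kcal/mol, are about the same.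

The level of the geometries supplies a second pair of barriers, and there the barrier in electronic energy above the separated molecules at B3LYP-D3(BJ)/def2-SVP in the gas phase on the substituted carbon at carbon path, 7.8 kcal/mol, is lower than that on the substituted carbon at oxygen path, 9.2 kcal/mol.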